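What bonds change in the step `COc1cccc([N@@+:9](C)([CH2:6][C:2]#[CH:8])[O-:4])c1>>COc1cccc([N:9](C)[O:4][CH:8]=[C:2]=[CH2:6])c1`, and what barrier does the calculation give for it? As drawn, from left to right, this step is a [2,3] shift of propargylamine N-oxides to O-allenyl hydroxylamines. The bonds to make and break are C8-O4, which forms, and C6-N9, which breaks. The reactant `[CH:8]#[C:2][CH2:6][N@@+:9](C)([O-:4])c1cccc(OC)c1` is an amine oxide. Its N9 carries a positive formal charge and four different substituents: O4 with a negative formal charge, a methyl group, the methylene carbon C6, and a benzene ring with a methoxy group meta to N9. As drawn, N9 is a stereocentre. C6 is joined to C2, and C2 is joined by a triple bond to the terminal carbon C8, which bears one hydrogen. O4 and C8 stand at the two ends of the open chain O4, N9, C6, C2, C8. In the product `[CH2:6]=[C:2]=[CH:8][O:4][N:9](C)c1cccc(OC)c1`, O4 links N9 to C8, and both atoms of the former nitrogen-oxygen charge pair are neutral. C2-C6 rises to a double bond. C8-C2 is a double bond in place of the triple bond. C8, C2 and C6 now make an allene unit, with C6 as its methylene end and C8 bearing O4 and one hydrogen. Geometries from B3LYP-D3(BJ)/def2-SVP; on them electronic energies in the gas phase, barriers from the reactant at its lowest located minimum. The barrier of this step: 23.5 kcal/mol at M06-2X/def2-TZVP; 22.2 kcal/mol at ωB97M-V/def2-TZVP; the move, -1.3 kcal/mol. Among the 36 steps of its class computed alike the median move is -2.0 kcal/mol; between -2.7 kcal/mol and -1.0 kcal/mol lie eight of ten: this step lies inside that span. For a next step computed alike expect the barrier at ωB97M-V/def2-TZVP within 1.0 kcal/mol of its barrier at M06-2X/def2-TZVP plus the class's median: eight of ten or more of the counted steps lay inside. If nothing is added, this step's barrier at M06-2X/def2-TZVP is 1.3 kcal/mol off the one at ωB97M-V/def2-TZVP; the class's median added gives a sum of 21.5 kcal/mol, 0.7 kcal/mol away: within the allowance. This step is itself among the 36 steps counted.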